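`Clc1ccccc1/[CH:3]=[CH:2]/[CH2:8][B:4]1OCCO1`

B4-C3 is the bond to be made and B4-C8 the bond to be broken in this reaction: `Clc1ccccc1/[CH:3]=[CH:2]/[CH2:8][B:4]1OCCO1>>Clc1ccccc1[C@H:3]([CH:2]=[CH2:8])[B:4]1OCCO1`. The step drawn here, read from left to right, is a 1,3-borotropic shift of an allylboron compound.

What is the reactant? Its three-carbon chain runs C8, C2, C3. C8 is a methylene carbon that bears the boron B4, and a single bond joins it to C2. C2 and C3 share a double bond, drawn E, and each of the two carries one hydrogen. C3 also bears an aromatic ring: a benzene ring with a chlorine on the carbon next to the point of attachment.

What surrounds the boron? B4 bears two ring oxygens beside C8. The ring that holds the boron is five-membered: the boron, two oxygens and two methylene carbons. This ring is drawn unchanged on both sides of the arrow.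

Which other bonds change? C8-C2 rises to a double bond, and C2-C3 drops to a single bond. Each carbon of the chain keeps its hydrogens, and the chlorine keeps its place on the aromatic ring.

What is new in the product? C3 now bears the boron, a hydrogen, the aromatic ring and C2. These are four different groups, so C3 is a stereocentre, drawn as a single enantiomer. C8 is now the terminal methylene of a vinyl group on C3.

Electronic energies in the gas phase, barriers from the reactant at its lowest located minimum; both levels on geometries from B3LYP-D3(BJ)/def2-SVP. From B3LYP-D3(BJ)/def2-SVP to ωB97M-V/def2-TZVP this step's barrier goes from 41.5 kcal/mol to 40.3 kcal/mol: by -1.2 kcal/mol. Its class, 47 steps computed alike, has a median of -1.5 kcal/mol for that change, with eight of ten from -2.9 kcal/mol to -0.9 kcal/mol: this step lies inside that span. Add the class's median to a barrier at B3LYP-D3(BJ)/def2-SVP: in eight of ten or more of these steps the sum lay within 1.4 kcal/mol of the barrier at ωB97M-V/def2-TZVP; on a next step of the class allow for as much. This step's own sum, 40.0 kcal/mol, misses its barrier at ωB97M-V/def2-TZVP by 0.3 kcal/mol: within the allowance.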